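`C/[CH:7]=[C:1](\C(F)(F)F)[O:9][B:4](C)C.C[CH:3]=[O:8]`

The bonds to be made, C7-C3 and B4-O8, and the bond to be broken, O9-B4, can be read off the step as drawn: `C/[CH:7]=[C:1](\C(F)(F)F)[O:9][B:4](C)C.C[CH:3]=[O:8]>>C[C@@H:7]([C:1](C(F)(F)F)=[O:9])[C@H:3](C)[O:8][B:4](C)C`.

As drawn, from left to right, this step is an aldol addition of a boron enolate to an aldehyde over a ring of six in which boron passes from the enolate's oxygen to the aldehyde's.

What stands on the left? One molecule is the boron enolate. C7 carries a hydrogen and a methyl group and is double-bonded to C1, and C1 carries the trifluoromethyl group and O9. B4 is bonded to O9 and carries two methyl groups. As drawn, the methyl group on C7 and the trifluoromethyl group on C1 stand on the same side of the double bond. The other molecule is acetaldehyde, in which C3 carries a hydrogen and a methyl group and is double-bonded to O8.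

What stands on the right? There is one molecule, a trifluoromethyl ketone. C1-O9 rises to a double bond, while C7-C1 and O8-C3 each drop to a single bond. C7 carries a hydrogen, its methyl group, C1 and C3. C3 carries a hydrogen, its methyl group, O8 and C7. Both are stereocentres as drawn. B4 keeps its two methyl groups and is bonded to O8.

The two levels differ in how the energy is computed, not in the structures: the geometries are those of B3LYP-D3(BJ)/def2-SVP; electronic energies in the gas phase are used throughout; by reaction energy is meant the difference between the separate, relaxed molecules of the two sides. The reaction energy of this step is -19.2 kcal/mol at B3LYP/def2-SVP, -24.8 kcal/mol at B3LYP-D3(BJ)/def2-SVP: the reaction energy shifts by -5.6 kcal/mol. In this class, with 54 steps counted, the same change of level shifts the reaction energy by -5.6 kcal/mol in the median, by -7.0 kcal/mol to -2.9 kcal/mol in eight of ten; this step is among those counted and lies inside that span. With a further step of this class in hand, the reaction energy at B3LYP-D3(BJ)/def2-SVP is estimated as the one at B3LYP/def2-SVP less 5.6 kcal/mol, usually to within 2.7 kcal/mol, that span's farthest reach from its median; what the margin covers is the shift's spread among the counted steps, not the error of either level. Worked on this step, -19.2 kcal/mol less 5.6 kcal/mol makes -24.8 kcal/mol: the value at B3LYP-D3(BJ)/def2-SVP, to the tenth.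

How often such an estimate holds was counted on some computed cases of the class; for further cases it may hold less often.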